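`O=[C:5]1C[CH:8]=[C:6](O)[O:9]1`

Notes from the drawing: a five-membered ring with a carbonyl group on C5 and a hydroxyl group on C6, reacting as `O=[C:5]1C[CH:8]=[C:6](O)[O:9]1>>O=[C:5]1C[CH:8]1[C:6](O)=[O:9]`.

The bonds that change in this step: a carbon-carbon bond forms, a carbon-oxygen bond breaks, a carbon-oxygen single bond becomes a double bond and a carbon-carbon double bond becomes a single bond; the members of its class, steps that start from one molecule, drawn from a public data set and recomputed here, share this pattern. The sorting looks at the changing bonds and at which of them share an atom, at nothing beyond in the molecule; the members hold up to 10 non-hydrogen atoms.

C5 belongs to a cyclic ester: besides its carbonyl oxygen it holds the ring oxygen O9 and a ring methylene. That methylene links C5 to C8, which carries one hydrogen and is double-bonded to C6, and O9 closes the ring from C6. In the step, C5-O9 breaks and the five-membered ring opens there, while C5-C8 forms as a new bond between two carbons that the methylene already joins. C6-O9 rises to a double bond and C6-C8 drops to a single bond. At the saddle point the reacting atoms C5, C8, C6 and O9 form a ring of four atoms. What is new in the product `[O:9]=[C:6](O)[CH:8]1C[C:5]1=O` is a three-membered ring of C5, the methylene and C8, a ring ketone with its carbonyl group at C5. C8 now bears a carboxylic acid group, with C6 as the acid carbon and O9 as its carbonyl oxygen.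

B3LYP-D3(BJ)/def2-SVP, gas phase, for energies, geometries and harmonic frequencies alike; in this class one molecule passes through the saddle point, and both barriers count from the minimum at the reactant end of the path. No vibration is ever at rest; what all of them keep at absolute zero is the zero-point energy, and its change enters the barrier. The electronic barrier of this step, 39.4 kcal/mol, becomes 37.5 kcal/mol with zero-point energy: the correction amounts to -1.9 kcal/mol. The class is counted over 79 steps: their median correction is -2.3 kcal/mol, and four in five of them fall between -3.1 kcal/mol and -1.4 kcal/mol; the step told here lies inside that range. An estimate for a further step of the class: its electronic barrier with 2.3 kcal/mol taken off, give or take 0.9 kcal/mol; at least four counted steps in five bear that out. Here: 39.4 kcal/mol less 2.3 kcal/mol leaves 37.1 kcal/mol, against 37.5 kcal/mol computed: 0.4 kcal/mol apart, inside the margin.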